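Start with what sits on the reacting atoms of `C1CCC(/[CH:2]=[CH:4]\[O:7][CH2:3][CH:1]=[CH2:6])C1`. An allyl group, C3 to C1 to C6, hangs from the ether oxygen O7. On the other side of O7 stands a cis vinyl unit, C4 and C2. C2 carries a cyclopentyl ring and one hydrogen; C4 carries only hydrogen, and C6 is a plain methylene end. To reach the aldehyde `C1CCC([C@H:2]([CH2:6][CH:1]=[CH2:3])[CH:4]=[O:7])C1`, C2-C6 forms and O7-C3 breaks. C4-O7 rises to a double bond and so does C3-C1. C2-C4 drops to a single bond, and so does C1-C6. At the transition state the reacting atoms form a ring of six, in a chair shape.

How high would the climb be, judged from the drawing alone? The forecaster reasoned that the cyclopentyl group on C2 would neither strongly help nor strongly hurt. It thought that an alkyl group on a forming-bond terminus should hamper bond formation slightly, but that it should also steady whatever partial radical or cationic character develops at C2 and C4. The barrier was therefore expected to sit close to that of the unsubstituted parent, perhaps slightly under it. For the energy released, the forecaster argued that the new carbonyl pi bond would be much stronger than the alkene pi bond given up. It assumed that the new carbon-carbon single bond would roughly pay for the lost carbon-oxygen single bond. The branched carbon next to the carbonyl group was expected to add some further stabilisation.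

Now the numbers need a convention: what follows is electronic energy at ωB97M-V/def2-TZVP on geometries from B3LYP-D3(BJ)/def2-SVP in the gas phase wherever nothing else is named, with each barrier counted from the reactant at its lowest located minimum. For this chair saddle point the calculation gives a 30.8 kcal/mol barrier in electronic energy above the reactant at its lowest located minimum at ωB97M-V/def2-TZVP//B3LYP-D3(BJ)/def2-SVP in the gas phase. On the height of the climb, the blind forecast of 27.0 kcal/mol for the barrier in electronic energy above the reactant at its lowest located minimum at ωB97M-V/def2-TZVP//B3LYP-D3(BJ)/def2-SVP in the gas phase came out 3.8 kcal/mol too low. The blind forecast of -18.0 kcal/mol for the reaction energy in electronic energy between the separate, relaxed molecules of the two sides at ωB97M-V/def2-TZVP//B3LYP-D3(BJ)/def2-SVP in the gas phase came out 0.7 kcal/mol too high, which counts as a hit.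

The next question is from where the count starts. Following the path back from the saddle point leads to a 30.8 kcal/mol barrier in electronic energy above the minimum at the reactant end of the path at ωB97M-V/def2-TZVP//B3LYP-D3(BJ)/def2-SVP in the gas phase.

Then the method, with the geometries left untouched: the barrier in electronic energy above the reactant at its lowest located minimum in the gas phase, always with the saddle point and the minima on both sides as optimised at B3LYP-D3(BJ)/def2-SVP, comes to 25.4 kcal/mol at B3LYP-D3(BJ)/def2-SVP, 23.1 kcal/mol at B3LYP-D3(BJ)/6-31G(d), 31.2 kcal/mol at M06-2X/def2-TZVP and 30.8 kcal/mol at ωB97M-V/def2-TZVP. Against the geometry's own method, in electronic energy in the gas phase, the change from B3LYP-D3(BJ)/def2-SVP to B3LYP-D3(BJ)/6-31G(d)//B3LYP-D3(BJ)/def2-SVP lowers the barrier, counted from the reactant at its lowest located minimum, by 2.3 kcal/mol. In the other direction, in electronic energy in the gas phase, the change from B3LYP-D3(BJ)/def2-SVP to M06-2X/def2-TZVP//B3LYP-D3(BJ)/def2-SVP raises the barrier, counted from the reactant at its lowest located minimum, by 5.9 kcal/mol.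

What remains is the surrounding medium, as continuum models. For the polar case, going from the gas phase to the SMD (solvation model based on density) continuum model of acetonitrile at B3LYP-D3(BJ)/def2-SVP, in electronic energy, moves the barrier, counted from the reactant at its lowest located minimum, by 0.4 kcal/mol, which counts as about the same. For the aromatic hydrocarbon, going from the gas phase to the SMD (solvation model based on density) continuum model of toluene at B3LYP-D3(BJ)/def2-SVP, in electronic energy, moves the barrier, counted from the reactant at its lowest located minimum, by 0.2 kcal/mol, which counts as about the same.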